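Which bonds have to be made and broken, and between which named atoms, in this reaction: `Fc1cccc([NH2+:6][BH3-:7])c1.C[C:4](C(F)(F)F)=[O:8]>>Fc1cccc([NH:6][BH2:7])c1.C[C@H:4](C(F)(F)F)[OH:8]`? H6-O8 and H7-C4 form, H6-N6 and B7-H7 break. The step drawn here, read from left to right, is a transfer of two hydrogens from an amine borane to a carbonyl group.

Now look at the left side, and begin with the amine borane. What do you see there? A six-membered benzene ring bears a fluorine on one carbon and N6 on another, with one ring carbon between those two. N6 has a formal plus charge and carries two hydrogens, H6 and one other, along with its bonds to the ring and to B7. B7 has a formal minus charge and carries three hydrogens, H7 and two others.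

And the partner on that side? It is a ketone. Its carbonyl carbon, C4, bears a methyl group and a trifluoromethyl group, and O8 is double-bonded to C4 and carries no hydrogen.

What do you find on the right? In the boron-containing product, N6 is drawn neutral with one hydrogen, and B7 is drawn neutral with two hydrogens, so neither atom has a formal charge any more. The ketone has become an alcohol, and C4-O8 drops to a single bond. C4 now has four different partners: the methyl group, the trifluoromethyl group, the former H7 and O8. It is drawn as a stereocentre with one defined configuration. O8 is the oxygen of a hydroxyl group, and its hydrogen is H6.

The geometries come from B3LYP-D3(BJ)/def2-SVP and stay the same at both levels; all energies are electronic energies in the gas phase; a reaction energy is the difference between the separate, relaxed molecules of the two sides. At M06-2X/def2-TZVP this step's reaction energy is -35.3 kcal/mol; at ωB97M-V/def2-TZVP it is -32.1 kcal/mol: a shift of +3.2 kcal/mol. Over 296 counted steps of this class, the shift has its median at +2.3 kcal/mol; +2.0 kcal/mol to +2.7 kcal/mol holds eight of ten; among those counted, this step lies over that span. For a further step of this class, the reaction energy at ωB97M-V/def2-TZVP is estimated as the one at M06-2X/def2-TZVP plus 2.3 kcal/mol, usually to within 0.4 kcal/mol (how far the span above reaches from its median); what the margin covers is the shift's spread among the counted steps, not the error of either level. Worked on this step, -35.3 kcal/mol plus 2.3 kcal/mol makes -33.0 kcal/mol, where ωB97M-V/def2-TZVP gives -32.1 kcal/mol, a gap of 0.9 kcal/mol, outside the margin.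

How often such an estimate holds was counted on some computed cases of the class; for further cases it may hold less often.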